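Here is the reaction, and you begin with the bonds it has to make and break, named by their atom labels: `Fc1cccc([C@@H:5]([CH3:3])[O:1][CH:6]=[O:4])c1>>Fc1cccc([CH:5]=[CH2:3])c1.[O:1]=[CH:6][OH:4]`. The step drawn here, read from left to right, is an ester pyrolysis (syn elimination of an acid from a carboxylic or carbonic ester). Which bonds, then? H3-O4 forms, while H3-C3 and C5-O1 break. What do you have on the left? One molecule, a formate ester. O1 links C5 to the formyl carbon C6, and C6 carries one hydrogen and the doubly bonded O4. C5 is a stereocentre as drawn: it bears one hydrogen, a benzene ring with a fluorine meta to it, and the methyl carbon C3, whose three hydrogens include H3. And on the right? Two molecules. One is a styrene with that meta fluorine, C5 and C3 being its vinyl carbons, and C5 is a stereocentre no more. The other is formic acid, with O1 as its carbonyl oxygen and O4 as its hydroxyl oxygen. What happens between the remaining pairs of atoms? C3-C5 rises to a double bond, O1-C6 rises to a double bond, and C6-O4 drops to a single bond. At the transition state, H3, C3, C5, O1, C6 and O4 form a ring of six atoms. By reaction energy is meant the difference between the separate, relaxed molecules of the two sides; both levels are run on one set of geometries, from B3LYP-D3(BJ)/def2-SVP; the energies are electronic, in the gas phase. This step's reaction energy is 19.2 kcal/mol at B3LYP-D3(BJ)/def2-SVP and 14.5 kcal/mol at B3LYP-D3(BJ)/def2-TZVP; that is a shift of -4.7 kcal/mol. In this class, with 220 steps counted, the shift has its median at -5.3 kcal/mol; -6.3 kcal/mol to -4.7 kcal/mol holds eight of ten; this step, one of those counted, lies at the upper end of that span. Given a further step of the class, the reaction energy at B3LYP-D3(BJ)/def2-TZVP is estimated as the one at B3LYP-D3(BJ)/def2-SVP less 5.3 kcal/mol, allowing 1.0 kcal/mol (how far the span above reaches from its median); such a margin covers the move from one level to the other and says nothing of the error left at the second. Applied to this step, the rule turns 19.2 kcal/mol into 13.9 kcal/mol (less 5.3 kcal/mol); at B3LYP-D3(BJ)/def2-TZVP the calculation gives 14.5 kcal/mol; 0.6 kcal/mol apart, inside the margin.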